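Reading the groups off the drawing: `COC(=O)[N-:9]/[N+:4](C)=[N:6]/C.C[C:3]#[C:1]C>>COC(=O)[N:9]1[N:4](C)[N:6](C)[C:3](C)=[C:1]1C`. The step drawn here, read from left to right, is a 1,3-dipolar cycloaddition of an azimine to an alkyne. The azimine is a chain of three nitrogens, N9, N4 and N6. N9 carries the formal negative charge and a methoxycarbonyl group, bonded through its carbonyl carbon. N4, the middle atom, carries the formal positive charge and a methyl group. N6 is double-bonded to N4 and has a methyl group of its own. The alkyne is symmetric as drawn: C3 and C1 each bear one methyl group, so its two ends cannot be told apart. Two bonds form, N6-C3 and N9-C1, each joining an end of the nitrogen chain to an alkyne carbon. N6-N4 drops to a single bond, and C3-C1 drops to a double bond. The product is a neutral five-membered ring, running N9, N4, N6, C3, C1 and back to N9, with no formal charge on any atom. Each of its three adjacent nitrogens has three single bonds. No structure was relaxed in a solvent model: each such model acts on the gas-phase geometries as they are; the barriers told here are electronic energies, all at B3LYP-D3(BJ)/def2-SVP; as its zero a barrier has the separated molecules. From the gas phase to a conductor-like polarizable continuum model of acetonitrile this step's barrier goes from 9.7 kcal/mol to 14.9 kcal/mol, and the shift is +5.2 kcal/mol. With 406 steps of this class counted, the shifts centre on a median of +3.6 kcal/mol, with eight of ten inside +1.4 kcal/mol to +5.9 kcal/mol; this step, itself counted, lies within that span. When a further step of the class is taken up, the estimate of the barrier in the conductor-like model of acetonitrile is the value in the gas phase plus 3.6 kcal/mol; that estimate has a margin of 2.3 kcal/mol, the farthest that the span runs from its median; the margin tells how well the one medium's barrier can stand in for the other's, nothing on the continuum model's accuracy; the margin of this class is larger than half of its median shift (2.3 kcal/mol against 3.6 kcal/mol): in eight of ten counted steps the barrier shifts the same way, by +1.4 kcal/mol at one end and +5.9 kcal/mol at the other. For the step at hand, 9.7 kcal/mol plus 3.6 kcal/mol gives 13.3 kcal/mol; computed in the conductor-like model of acetonitrile, the barrier is 14.9 kcal/mol; the two lie 1.6 kcal/mol apart, inside the margin; with nothing added the gap would be 5.2 kcal/mol. On the same geometries the more reliable ωB97M-V/def2-TZVP gives this step a gas-phase barrier of 16.7 kcal/mol.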